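The bonds to be made and broken can be read off the drawn step `c1cc(c(C)cc1)N1C(=O)/C(S/C1=N\CCC)=C/c1cc([c:2](cc1)[O-:6])C#N.C[CH2:9][Br:1]>>[O:6]([CH2:9]C)[c:2]1c(cc(/C=C2\S/C(N(C2=O)c2ccccc2C)=N\CCC)cc1)C#N.[Br-:1]`: O6-C9 forms and C9-Br1 breaks. In the substrate, O6 carries the negative charge and is bonded to C2 of a benzene ring, and the neighbouring ring carbon bears the cyano group. That benzene ring is tied through a carbon-carbon double bond to a five-membered ring holding sulfur and nitrogen, and this part is drawn alike on both sides. C9 is the methylene carbon of the bromoethane. In the products, C9 is bonded to O6 and the negative charge stands on bromide. As drawn, the step is a displacement of halide from an alkyl halide by an aryloxide. How high is the barrier of this step, and how many numbers can answer that for one saddle point?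

To put numbers on the question: the scale is gas-phase electronic energy, from the separated molecules, where nothing else is named. Coordinates and energies come from a neural network potential named OrbMol v2. The bare number comes first: the step has a barrier of 10.3 kcal/mol in electronic energy above the separated molecules. The next kind of energy here is free energy. In the treatment of low modes after Grimme, the entropy of each vibration lies between that of a harmonic oscillator and that of a free rotor, closer to the rotor the softer the vibration, while zero-point energy and enthalpy stay harmonic. Free energy (298 K and 1 atm, low modes treated after Grimme) in place of electronic energy lifts the barrier counted from the separated molecules by 12.9 kcal/mol. With that treatment the step has a barrier of 23.2 kcal/mol in free energy above the separate molecules. A single starting conformer stands behind the barrier.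

From where is the barrier counted? Two partners offer two zeros: the molecules apart, or the pair held in contact. The electronic barrier is 9.2 kcal/mol higher from the two partners' complex than from the isolated molecules. The step then has a barrier of 19.5 kcal/mol in electronic energy above the complex of both partners. The same saddle point carries a barrier of 20.7 kcal/mol in free energy above the two partners' complex. The potential imitates ωB97M-V/def2-TZVPD.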